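`C1CCC(/[CH:9]=[CH:3]\[CH2:4][O:6][C:8]#[N:1])C1>>C1CCC([C@@H:9]([N:1]=[C:8]=[O:6])[CH:3]=[CH2:4])C1`

`O=C(C(F)(F)F)/[CH:9]=[CH:3]\[CH2:4][O:6][C:8]#[N:1]>>O=C(C(F)(F)F)[C@@H:9]([N:1]=[C:8]=[O:6])[CH:3]=[CH2:4]`

The two reactions shown share their class: either one, taken from left to right as drawn, is a [3,3]-sigmatropic rearrangement of an allylic cyanate or thiocyanate to an isocyanate or isothiocyanate.

Common to the cyclopentyl member and the trifluoroacetyl member is the labelled chain of atoms C9, C3, C4, O6, C8 and N1. On the left-hand side of each reaction stands an allylic cyanate: C9 is double-bonded to C3, C3 is bonded to the methylene carbon C4, C4 carries O6, and O6 carries the cyano group, whose carbon C8 is triple-bonded to N1. On the right-hand side of each stands an isocyanate, with the nitrogen N1 on C9 and with C3 and C4 as a terminal vinyl group on the same carbon. The right-hand side has the new bond N1-C9, and O6-C4 is gone. N1-C8, triple on the left, is double on the right. C3-C9, double on the left, is single on the right. C4-C3 and C8-O6, both single on the left, are double on the right. The one group that is changed is the substituent on C9: a cyclopentyl ring in the cyclopentyl member, a trifluoroacetyl group in the trifluoroacetyl member. On both sides of both reactions, that group sits directly on C9, an atom whose bonds change.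

The reaction energies compared are electronic ones, from the single level B3LYP-D3(BJ)/def2-SVP; both reaction energies are defined alike: the difference between the reactant and the product, each at its lowest located minimum, with the left-hand side subtracted; the same structures, those optimised in the gas phase, are used in both media; lower means further towards the negative; at 1.0 kcal/mol or less apart, two reaction energies are too close to call.

The cyclopentyl member has a reaction energy of -30.2 kcal/mol in the gas phase, the trifluoroacetyl member one of -27.4 kcal/mol; the cyclopentyl member's reaction energy is the lower of the two, by 2.8 kcal/mol.

For the reaction energy in a conductor-like polarizable continuum model of toluene the calculation returns -28.6 kcal/mol for the cyclopentyl member and -25.5 kcal/mol for the trifluoroacetyl member: the cyclopentyl member is lower in reaction energy by 3.1 kcal/mol.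

Run the trifluoroacetyl member's reaction forwards and the cyclopentyl member's backwards, on paper: the energy of that exchange is the trifluoroacetyl member's reaction energy less the cyclopentyl member's.

The step from the gas phase to the conductor-like model of toluene changes the reaction energy of the cyclopentyl member by +1.6 kcal/mol and that of the trifluoroacetyl member by +1.9 kcal/mol; the difference between the two changes by 0.3 kcal/mol, from +2.8 kcal/mol to +3.1 kcal/mol.

The count for this class covers 205 pairs built from 147 reactions: 0.2 kcal/mol is the median size of a difference's change, 1.5 kcal/mol that of a reaction energy's shift; in eight pairs out of ten the change is 0.5 kcal/mol or less; 151 pairs can be ranked in the gas phase, and in the conductor-like model of toluene the ranking is unchanged in 143, reversed in none and lost, as too close, in 8; this pair is part of that count.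

If a further pair from the class is to be judged, the difference in the gas phase serves as the estimate in the conductor-like model of toluene, to within 0.5 kcal/mol eight times out of ten; the ranking is kept in 143 of 151 ranked pairs; one reaction energy alone shifts by 1.5 kcal/mol in the median, at least double the 0.2 kcal/mol of a difference; what is measured is the change of medium, not the error of the continuum model.

In this pair the difference changes by 0.3 kcal/mol, within the rule's 0.5 kcal/mol; the ranking is the same both times: the cyclopentyl member lies lower in the gas phase and in the conductor-like model of toluene.

How often such an estimate holds was counted on some computed cases of the class; for further cases it may hold less often.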